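A: The problem: the cyclobutene `CC1=C(N)C(O)C1(C)N` opens to the open-chain diene `C/C(N)=C(C)\C(N)=C/O`, written with labels as `C[C:3]1=[C:2](N)[CH:9](O)[C:8]1(C)N>>C[C:3](/[C:2](N)=[CH:9]\O)=[C:8](/C)N`. For the convention, the level is B3LYP-D3/TZVP in the gas phase and the energies are given in electronic energy, unless something else is named; a barrier is counted from the reactant as the data set optimised it on its own. The RGD1 data set gives the energies, at B3LYP-D3/TZVP; ours, on the set's geometries, are the bond orders and charges, at B3LYP-D3(BJ)/def2-SVP; the set assigned the saddle point to this reaction with a trained classifier, and it reports no path followed from it at a DFT level. The data set lists this step in the opposite direction: the side told here as the reactant is the one that it lists as the product, and the barrier told here is counted from the data set's own energies of the saddle point and of that side. How high is the barrier, and where between the two sides does the transition state stand?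

B: Read the structures before anything else. What is bonded to what?

A: The reactant holds a ring of four carbons: C3, C2, C9 and C8. C3 carries a methyl group and is doubly bonded to C2, which carries an amino group. C9 carries a hydrogen and a hydroxyl group. C8 carries a methyl group and an amino group. In the product the ring is gone and the same four carbons make a chain.

B: Which bonds change, then?

A: C8-C9 breaks. C2-C9 rises to a double bond, and C3-C8 rises to a double bond. C2-C3 drops to a single bond. So one single bond is lost and the double bond of the ring is exchanged for two double bonds on either side of it.

B: All four reacting atoms are ring atoms. What kind of transition state does that give?

A: The reacting atoms form a ring of four atoms at the saddle point. The open questions are how far C8-C9 has opened there and how the other three bonds stand.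

B: Say what your measures are.

A: Here by bond order is meant the Wiberg bond order in the IAO basis, by charge the IAO charge, at B3LYP-D3(BJ)/def2-SVP on the data set's geometries. For the breaking bond the calculation gives a C8-C9 distance of 2.25 Å at the transition state and a C8-C9 bond order of 0.42.

B: And as a share of its whole change?

A: On that, C8-C9 has made 57% of its change in bond order.

B: What of the three bonds that keep the carbons joined?

A: The calculation gives a C2-C9 bond order of 1.25, a C2-C3 bond order of 1.44 and a C3-C8 bond order of 1.23.

B: C8 and C9 bear different groups. Does charge separate between the two ends of the breaking bond?

A: The calculation finds C9 with a charge of -0.04 e and C8 with a charge of 0.14 e.

B: So where does the saddle point stand between the two sides?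

A: By the calculation, the transition state is central.

B: Now the energies. How do the two sides compare?

A: The calculation gives a -4.8 kcal/mol reaction energy in electronic energy at B3LYP-D3/TZVP in the gas phase (between the molecules of the two sides, each as the data set optimised it on its own).

B: And the climb from the cyclobutene?

A: The calculation gives a 31.7 kcal/mol barrier in electronic energy at B3LYP-D3/TZVP in the gas phase (above the reactant as the data set optimised it on its own).

B: What does ring closure from the diene cost?

A: For the way back the calculation gives a reverse barrier in electronic energy at B3LYP-D3/TZVP in the gas phase (above the product as the data set optimised it on its own) that comes to 36.5 kcal/mol.

The answer: a barrier of 31.7 kcal/mol in electronic energy at B3LYP-D3/TZVP in the gas phase (above the reactant as the data set optimised it on its own); a central transition state.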